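The bonds to be made and broken, named by their atom labels, are read from the reaction as drawn: `C[S@+:5]([CH2-:6])[CH2:3][CH2:8]c1ccccc1F>>C[S:5][CH3:6].Fc1ccccc1[CH:8]=[CH2:3]`. The step drawn here, read from left to right, is an alpha',beta elimination of a free sulfonium ylide over five centres, the ylide carbon taking the beta hydrogen, giving an alkene and a sulfide. On the product side H8-C6 is the new bond; H8-C8 and C3-S5 are gone, and C8-C3 rises to a double bond. The reactant is a single molecule, a sulfonium ylide with S5 at its centre. S5 carries a formal positive charge and three carbon substituents: a methyl group, the methylene carbon C6, which bears the formal negative charge, and the methylene carbon C3. The sulfur is a stereocentre, drawn with one defined configuration. C3 is joined to C8, giving a two-carbon chain between the sulfur and the benzene ring. C8 is a benzylic carbon with two hydrogens, H8 among them, and its ring bears a fluorine at the position ortho to C8. Two neutral molecules stand on the product side. One is dimethyl sulfide, in which S5 holds the methyl group of the reactant and C6, now a methyl group by way of H8. The other is ortho-fluorostyrene, whose vinyl group consists of C8, bearing the ring and one hydrogen, and the terminal methylene C3. Reaction energies are differences between the separate, relaxed molecules of the two sides; the geometries come from B3LYP-D3(BJ)/def2-SVP and stay the same at both levels; electronic energies in the gas phase are used throughout. This step's reaction energy is -33.2 kcal/mol at B3LYP-D3(BJ)/def2-SVP and -29.1 kcal/mol at ωB97M-V/def2-TZVP; the shift is +4.1 kcal/mol. Within the class, over 50 counted steps, the shift has a median of +3.0 kcal/mol, eight of ten from +0.4 kcal/mol to +4.4 kcal/mol; this step, one of those counted, lies inside that span. For a further step of this class, the class's rule gives its reaction energy at ωB97M-V/def2-TZVP as the one at B3LYP-D3(BJ)/def2-SVP plus 3.0 kcal/mol, give or take 2.6 kcal/mol, as far as that span reaches from the median; the margin tells how well the one level can stand in for the other in this class, not how accurate either is. On this step: -33.2 kcal/mol plus 3.0 kcal/mol gives -30.2 kcal/mol, where ωB97M-V/def2-TZVP gives -29.1 kcal/mol, 1.1 kcal/mol away, inside the margin.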